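`CC(=O)/[C:2](C)=[S+:6]/[O-:7].C[C:9]#[C:4]Br`

The ring to watch has five atoms, C2, S6, O7, C9 and C4, and it appears in the reaction drawn as `CC(=O)/[C:2](C)=[S+:6]/[O-:7].C[C:9]#[C:4]Br>>CC(=O)[C@:2]1(C)[S:6][O:7][C:9](C)=[C:4]1Br`. On one side, C2 carries a methyl group and an acetyl group and is double-bonded to S6, and S6 holds O7, with a formal plus on sulfur and a formal minus on oxygen. On the other side, a triple bond joins C4, which carries bromine, to C9, which carries a methyl group. Two bonds form, C2-C4 and O7-C9. C2-S6 drops to a single bond, and C4-C9 goes from triple to double as drawn, so the ring closes.

As drawn, from left to right, this step is a 1,3-dipolar cycloaddition of a sulfine (a thiocarbonyl oxide) to an alkyne. This sulfine has two forms, and this step starts from the one with the larger group on carbon across from the oxygen; its barrier and reaction energy count from that form alone.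

Anyone planning this reaction asks for one number, the barrier, yet a single saddle point can carry several. How high is the climb? From which starting point is it counted? What happens to the number when the method for the energy changes?

A number needs its terms stated, and here the level is ωB97M-V/def2-TZVP//B3LYP-D3(BJ)/def2-SVP in the gas phase, energies are told in electronic energy and a barrier is measured from the separated molecules, save where something else is named. For this pair of molecules, the calculation arrives at a barrier of 23.8 kcal/mol at ωB97M-V/def2-TZVP//B3LYP-D3(BJ)/def2-SVP in the gas phase, in electronic energy, above the separated molecules.

Separated molecules are one starting point. The two partners also form a complex at the reactant end of the path, and that minimum is a starting point of its own. Starting the count there, the same saddle point carries a barrier of 30.1 kcal/mol at ωB97M-V/def2-TZVP//B3LYP-D3(BJ)/def2-SVP in the gas phase, in electronic energy, above the complex of the two partners.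

How far apart do the two starting points lie at the level used for the geometries? Counted from the complex of the two partners the barrier in electronic energy at B3LYP-D3(BJ)/def2-SVP in the gas phase is 9.3 kcal/mol higher than counted from the separated molecules. The depth of the complex is no sharp number here: in a double-zeta basis close partners borrow each other's basis functions, and that lowers both the complex and the transition state by a few kcal/mol against the separated molecules.

Now for the method, with the structures left untouched. Side by side, the barrier in electronic energy above the separated molecules in the gas phase, always with the saddle point and the minima on both sides as optimised at B3LYP-D3(BJ)/def2-SVP, comes to 14.2 kcal/mol at B3LYP-D3(BJ)/def2-SVP, 13.6 kcal/mol at B3LYP-D3(BJ)/6-31G(d), 18.1 kcal/mol at M06-2X/6-31G(d), 25.2 kcal/mol at M06-2X/def2-TZVP and 23.8 kcal/mol at ωB97M-V/def2-TZVP.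

Each change can also be read on its own. In electronic energy in the gas phase, the change from B3LYP-D3(BJ)/def2-SVP to B3LYP-D3(BJ)/6-31G(d)//B3LYP-D3(BJ)/def2-SVP moves the barrier, counted from the separated molecules, by 0.6 kcal/mol: the two values count as about the same. Next, in electronic energy in the gas phase, the change from B3LYP-D3(BJ)/def2-SVP to M06-2X/6-31G(d)//B3LYP-D3(BJ)/def2-SVP raises the barrier, counted from the separated molecules, by 3.9 kcal/mol. Then, in electronic energy in the gas phase, the change from B3LYP-D3(BJ)/def2-SVP to M06-2X/def2-TZVP//B3LYP-D3(BJ)/def2-SVP raises the barrier, counted from the separated molecules, by 11.0 kcal/mol.

Where does the step lead once the ring has closed? The step has a reaction energy of -46.9 kcal/mol at ωB97M-V/def2-TZVP//B3LYP-D3(BJ)/def2-SVP in the gas phase, in electronic energy, between the minima at the two ends of the path. The path shows a reaction energy of -52.0 kcal/mol at B3LYP-D3(BJ)/def2-SVP in the gas phase, in electronic energy, between the minima at the two ends of the path.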